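The forecaster reasoned that the aldehyde would take up both a hydrogen and a carbon from a saturated chain. The reactants are `OC[CH:8]=[O:7]` and `O[CH2:6][CH2:2][CH3:1]`, and the products are `[CH2:1]=[CH2:2]` and `OC[CH:8]([OH:7])[CH2:6]O`. As drawn, two bonds form and two break. C8-C6 forms and O7-H1 forms. C6-C2 breaks and C1-H1 breaks. The atoms C1 and C2 are the two carbons of the alkene product, and C8 bears the new hydroxyl group in the triol. At the transition state the reacting atoms form a ring of six atoms.

The forecaster argued that the hydrogen donor would bring no pi bond of its own into this ring. It reasoned that a saturated carbon-hydrogen bond and a saturated carbon-carbon bond would both have to be given up. It thought that the only compensation would be the growing pi bond of the alkene and the two new sigma bonds. On these reasons the forecaster expected a barrier beyond ordinary pericyclic values. The forecaster judged that the two hydroxyl groups would offer only slight electronic help. The forecaster assumed that the bonds traded would be of comparable strength on the two sides, and it concluded that the transition state should be central. It pictured the hydrogen roughly equidistant between C1 and O7, with C1-H1 expected to be stretched beyond its normal length. The forecaster thought that C8-C6 would remain long at that point, since it expected the carbon-carbon bond to be less developed than the hydrogen shift.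

The saddle point and the energies are the RGD1 data set's: electronic energies at B3LYP-D3/TZVP in the gas phase, each side as the set optimised it, each molecule on its own. The set assigned the saddle point to this reaction with a trained classifier and reports no path followed from it at a DFT level. Bond orders (Wiberg, IAO basis) and IAO charges are ours, at B3LYP-D3(BJ)/def2-SVP on the set's geometries.

The geometry of the six-membered ring comes before the energies. On the carbon-carbon side, the optimised saddle point has C8-C6 measuring 2.22 Å at the transition state; the forecast of 2.15 Å for C8-C6 was 0.07 Å too short, which counts as a hit. The breaking carbon-carbon bond appears as C6-C2 measuring 2.44 Å. For the hydrogen, the structure shows C1-H1 measuring 1.25 Å and O7-H1 measuring 1.36 Å. Concerning the bond from carbon to hydrogen, the forecast of 1.42 Å for C1-H1 was 0.17 Å too long.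

The bond orders say how far each bond has changed at this point. Among the forming bonds, C8-C6 has made 45% of its change in bond order, and O7-H1 has made 36% of its change in bond order. Among the breaking bonds, C6-C2 has made 64% of its change in bond order, and C1-H1 has made 43% of its change in bond order. By this measure, the forecast that C8-C6 would be less developed than the hydrogen shift does not hold. C6-C2 is further along than O7-H1 at the transition state. The two bonds that only change their order are described by a bond order of 1.37 for C2-C1 at the transition state and a bond order of 1.40 for C8-O7. Over the whole ring, the four forming and breaking bonds have made 47% of their change in bond order on average, and the analysis assigns a synchronicity of 0.88 at the transition state. On the position of the saddle point, the blind forecast that the transition state would be central holds: the saddle point is central.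

The energies come next. Between the two sides the calculation finds a 13.2 kcal/mol reaction energy. The back reaction has a 79.6 kcal/mol reverse barrier above the separate products. In the forward direction the saddle point corresponds to a barrier of 92.8 kcal/mol above the separate reactants; the blind forecast of 78.0 kcal/mol for the barrier was 14.8 kcal/mol too low.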